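`O=[c:7]1[o:5][c:4](-c2ccccn2)[n:6][s:3]1>>O=[C:7]=[O:5].c1ccc([C:4]#[N+:6][S-:3])nc1`

`O=[c:7]1[o:5][c:4](-c2ccccc2Cl)[n:6][s:3]1>>O=[C:7]=[O:5].Clc1ccccc1[C:4]#[N+:6][S-:3]`

Each of the two reactions drawn here, read from left to right, is a loss of carbon dioxide from a 1,3,4-oxathiazol-2-one to a nitrile sulfide.

In the 2-pyridyl member and the 2-chlorophenyl member alike, the reactant is a five-membered ring of the atoms S3, C7, O5, C4 and N6. C7 carries an exocyclic carbonyl oxygen and is bonded to S3 and to O5; C4 is bonded to O5 and doubly bonded to N6; N6 is bonded to S3. Two ring bonds break in each reaction, C4-O5 and S3-C7, and no new bond forms between separate atoms. The ring comes apart into two products. One holds C7, O5 and the carbonyl oxygen: this is carbon dioxide, in which C7-O5 is drawn as a double bond. The other holds C4, N6 and S3: this is the nitrile sulfide, with C4-N6 drawn as a triple bond, a positive formal charge on N6 and a negative formal charge on S3. The one group that is changed sits on C4, an atom that loses a bond in the reaction. In the 2-pyridyl member it is a pyridine ring, joined to C4 through the carbon next to its ring nitrogen. In the 2-chlorophenyl member it is a benzene ring joined to C4, with chlorine on the ring carbon next to the point of attachment. The group stays on C4 in the nitrile sulfide.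

The numbers compared are electronic energies in the gas phase; gaps of 1.0 kcal/mol or less are left uncalled; each structure is the one optimised at B3LYP-D3(BJ)/def2-SVP, whatever the level of its energy; either member's barrier starts from the reactant at its lowest located minimum.

At M06-2X/def2-TZVP one finds a barrier of 40.8 kcal/mol for the 2-pyridyl member and of 37.4 kcal/mol for the 2-chlorophenyl member; the gap is 3.4 kcal/mol, and the lower barrier is the 2-chlorophenyl member's.

At ωB97M-V/def2-TZVP the calculation gives 41.8 kcal/mol for the 2-pyridyl member and 38.3 kcal/mol for the 2-chlorophenyl member: the 2-chlorophenyl member has the lower one, by 3.5 kcal/mol.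

Between M06-2X/def2-TZVP and ωB97M-V/def2-TZVP the two barriers move by +1.0 kcal/mol (the 2-pyridyl member) and +0.9 kcal/mol (the 2-chlorophenyl member); with its sign, as the 2-chlorophenyl member's barrier less the 2-pyridyl member's, the gap reads -3.4 kcal/mol and then -3.5 kcal/mol: a move of 0.1 kcal/mol.

For the 189 pairs counted in this class, which 157 reactions make up, barriers move by 1.1 kcal/mol in the median, gaps by 0.1 kcal/mol, each taken without its sign; in eight of ten pairs the gap moves by 0.3 kcal/mol at most; among the 97 pairs with a called gap at M06-2X/def2-TZVP the order is the same at ωB97M-V/def2-TZVP for 96, the other way round for none and too close to call for 1; the count holds this pair too.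

When a further pair of the class is taken up, the gap at M06-2X/def2-TZVP stands for the gap at ωB97M-V/def2-TZVP, give or take 0.3 kcal/mol in eight cases of ten; the barriers themselves move at least twice as far: 1.1 kcal/mol in the median against 0.1 kcal/mol; how true either level is lies outside these numbers.

For this pair the gap's move is 0.1 kcal/mol: within the 0.3 kcal/mol of eight in ten; the 2-chlorophenyl member has the lower barrier at M06-2X/def2-TZVP and at ωB97M-V/def2-TZVP alike: the order holds.

How often such an estimate holds was counted on some computed cases of the class; for further cases it may hold less often.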